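What sits at the reacting atoms of `CC(C)C[c:11]1[n:1][n:8][cH:10][n:7][n:4]1.CO[C:9]#[CH:3]>>CO[C:9]1=[CH:3][C@@:11]2(CC(C)C)[N:1]=[N:8][C@@H:10]1[N:7]=[N:4]2`?

On the left stand two molecules. The first is a six-membered ring of two carbons and four nitrogens. Its carbon C11 carries an isobutyl group, and its other carbon, C10, carries a hydrogen. The second is an alkyne with a methoxy group on C9 and a hydrogen on C3.

The step drawn here, read from left to right, is a Diels-Alder reaction of an azine with an alkyne.

Which bonds are new on the product side? Two bonds form, both between carbons. In C11-C3, the hydrogen-bearing end of the alkyne is joined to the ring carbon with the isobutyl group. In C10-C9, the methoxy-bearing end is joined to the ring carbon with the hydrogen.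

Which bonds are gone? No bond breaks as drawn. What changes in the others is their order. The alkyne's C3-C9 goes from a triple bond to a double bond. In the ring, C11-N1, C11-N4, N7-C10 and N8-C10 each drop to a single bond, while N1-N8 and N4-N7 each rise to a double bond.

What is the product? It is the single bicyclic molecule `CO[C:9]1=[CH:3][C@:11]2(CC(C)C)[N:4]=[N:7][C@H:10]1[N:8]=[N:1]2`. Three bridges of two atoms each connect C11 and C10: one of two nitrogens through N1-N8, one of two nitrogens through N4-N7, and one of two carbons through C3-C9.

For both reaction energies the reactant side's energy is taken off the product side's: a difference between the separate, relaxed molecules of the two sides; energies, geometries and harmonic frequencies alike come from B3LYP-D3(BJ)/def2-SVP, gas phase; throughout this class two molecules become one; the free energies refer to 298.15 K and to ideal gases at 1 atm each; by the entropy term is meant minus the temperature times the step's change of entropy: plus where entropy falls, minus where it rises.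

The electronic reaction energy of this step, -47.0 kcal/mol, becomes -28.4 kcal/mol in free energy: the correction amounts to +18.6 kcal/mol.

By itself the entropy term is +16.3 kcal/mol: of two molecules' translation and rotation only one molecule's is left in the product; the remaining +2.3 kcal/mol of the correction comes from zero-point energy and thermal enthalpy.

Leaving the class aside and counting all 30,148 computed steps in which two molecules become one, none larger than 28 non-hydrogen atoms, the median of the corrections is +18.1 kcal/mol and four in five fall between +16.0 kcal/mol and +19.8 kcal/mol; where no class is known, the rule by the count of molecules serves: add 18.1 kcal/mol to the electronic reaction energy and keep a margin of 2.1 kcal/mol. The margin is too narrow for some kinds of joining, though, whose correction is only about 15 kcal/mol.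

Among 182 counted steps of this class the median correction is +17.7 kcal/mol; +15.7 kcal/mol to +19.3 kcal/mol holds four in five; this step lies inside that range.

To estimate the reaction energy in free energy of a further step of this class, add 17.7 kcal/mol to its electronic reaction energy and allow a margin of 2.0 kcal/mol (how far that range reaches from its median: at least four in five of the counted steps stay within that margin); such a margin covers the correction alone and says nothing of how accurate either reaction energy is.

On this step the rule by the count of molecules gives -28.9 kcal/mol against -28.4 kcal/mol computed: 0.5 kcal/mol apart, inside the count's margin of 2.1 kcal/mol.

By the class's rule the estimate is -47.0 kcal/mol plus 17.7 kcal/mol, or -29.3 kcal/mol: a gap of 0.9 kcal/mol to the computed -28.4 kcal/mol, inside that rule's margin of 2.0 kcal/mol; on this step the rule by the count of molecules is the closer of the two.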